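`CCC(=O)[N-:3][N+:1](C)=[CH2:5].Cl[C:9]#[CH:4]`

Notes to self. Bonds to make: C5-C4 forms and N3-C9 forms. Nothing is marked as breaking; C5-N1 drops to a single bond, and C4-C9 goes from triple to double as drawn. The whole reaction is `CCC(=O)[N-:3][N+:1](C)=[CH2:5].Cl[C:9]#[CH:4]>>CCC(=O)[N:3]1[N:1](C)[CH2:5][CH:4]=[C:9]1Cl`. To keep names straight, partner A is `[CH2:5]=[N+:1](C)[N-:3]C(=O)CC`, which bears N1, N3 and C5, and partner B is `[CH:4]#[C:9]Cl`, which bears C4 and C9. What sits around the reacting atoms? N3 carries the formal negative charge and the propanoyl group, N1 carries the formal positive charge and a methyl group, C5 is a plain methylene end. On the alkyne, C9 bears the chlorine and C4 bears a hydrogen. The product is a five-membered ring with one double bond.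

Open questions: how close are the two ends at the saddle point, which new bond moves when, which partner hands over electrons, what does the bending cost, and how high is the climb?

Geometry to start with. The optimised saddle point has lengths of 2.20 Å for C5-C4 and 2.49 Å for N3-C9 at the transition state. For reference, the ring ends up with C5-C4 at 1.51 Å at the product end of the path and N3-C9 at 1.41 Å. On the sequence, along the path C5-C4 changes before N3-C9, and the path has a single stage.

A convention for what comes next: by bond order is meant the Wiberg bond order in the IAO basis, by charge the IAO charge, at B3LYP-D3(BJ)/def2-SVP. In those terms C5-C4 stands at 31% of its change in bond order at the transition state, while N3-C9 stands at 16% of its change in bond order. As for the location of the saddle point, the transition state is early. Which way do electrons flow? In the calculation partner A has given up 0.06 e of charge at the transition state.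

Now energies, with the convention noted once: unless something else is named, an energy here is an electronic energy at ωB97M-V/def2-TZVP on geometries from B3LYP-D3(BJ)/def2-SVP in the gas phase, and a barrier is counted from the separated molecules. What does it cost to bend each partner into shape? The computed answer is that the electronic distortion energy of partner A at B3LYP-D3(BJ)/def2-SVP in the gas phase, 10.2 kcal/mol, and that of partner B, 10.9 kcal/mol, are about the same. Against that cost stands an electronic interaction energy of -15.4 kcal/mol between the two distorted partners at the transition state at B3LYP-D3(BJ)/def2-SVP in the gas phase. How high is the climb? The calculation gives a barrier in electronic energy above the separated molecules at ωB97M-V/def2-TZVP//B3LYP-D3(BJ)/def2-SVP in the gas phase that comes to 10.5 kcal/mol. Where does the step end? The ring closure comes with a reaction energy of -65.7 kcal/mol in electronic energy between the separate, relaxed molecules of the two sides at ωB97M-V/def2-TZVP//B3LYP-D3(BJ)/def2-SVP in the gas phase.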